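A: On seeing `[C@@:9](OC(C)(C)C)(Oc1ccccc1)([O-:2])[NH2+:5][C@@H](C)CNc1nc(c(C(N)=O)nc1)-c1cn(nc1)C.[nH:8]1[c:11](cccc1)=[O:7]>>[C@:9](OC(C)(C)C)(Oc1ccccc1)([NH:5][C@H](CNc1cnc(c(-c2cn(C)nc2)n1)C(N)=O)C)[OH:2].c1c[c:11]([OH:7])[n:8]cc1`, the forecaster judged the charge-separated adduct to be a very high-energy form.

B: What can be read off the drawing at the reacting atoms?

A: In the substrate N5 bears H5 and a positive formal charge, and O2 bears a negative one; both atoms stand on C9. In the pyridone N8 bears H8, and O7 stands on C11. O2-H8 and H5-O7 form, while N5-H5 and N8-H8 break. The change drawn is a proton relay through 2-pyridone which converts a zwitterionic tetrahedral adduct into the neutral one.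

B: Does the alkoxide keep its basicity with those neighbours?

A: The forecaster judged that the two further oxygens on C9 and the nearby ammonium would weaken O2 as a base only somewhat. It reasoned, mistakenly, that O2 would remain a strong base, far stronger than the deprotonated pyridone; in fact those neighbours make O2 the weaker base of the two. The forecaster thought the ammonium should be a strong acid too.

B: What did that imply for the step as a whole?

A: The forecaster expected a strongly downhill step and an early transition state.

B: Which proton was meant to move first?

A: The forecaster argued that O2 would pull H8 first, as the main charge-driven event. O7 should then become basic enough to strip H5 from N5.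

B: And the two bonds that break?

A: N8-H8 should be clearly stretched at the transition state. N5-H5 should be stretched only modestly, since H5 would move behind H8.

B: What was the barrier supposed to consist of?

A: The forecaster pictured the pyridone lying across N5, C9 and O2 in a cyclic array. It assumed that the contacts would be short in the reactants. It thought the barrier would mainly be the cost of shifting protons within those contacts.

B: What do the numbers rest on?

A: Both energies and geometries were computed with a neural network potential named OrbMol v2. Gas-phase electronic energy is meant, counted from the minimum at the start of the path, save where noted; at the start of the path the molecules lie together as one complex.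

B: Take N5-H5.

A: The optimised structures have N5-H5 of length 1.05 Å at the start of the path and N5-H5 measuring 1.36 Å at the transition state. The guess of 1.12 Å for N5-H5 turned out 0.24 Å too short.

B: And the bond in the pyridone?

A: Here the computation shows N8-H8 at 1.04 Å at the reactant end and N8-H8 measuring 1.16 Å at the saddle. The guess of 1.25 Å for N8-H8 came out 0.09 Å too long. Side by side, N5-H5 at the saddle, 1.36 Å, is longer than N8-H8, 1.16 Å.

B: What about the two bonds that form?

A: O2-H8 in the transition state, 1.34 Å, is longer than H5-O7, 1.16 Å. The products show O2-H8 of length 1.00 Å at the path's end and H5-O7 measuring 0.99 Å at the product end of the path.

B: Is there a second measure for these bonds?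

A: GFN2-xTB gave the bond orders, of Wiberg's kind. For the bonds that break there are a bond order of 0.36 for N5-H5 in the transition structure and a bond order of 0.59 for N8-H8. For the bonds that form there are a bond order of 0.29 for O2-H8 and a bond order of 0.50 for H5-O7. Both measures put H5 ahead at the saddle, so the guess that H8 would move first did not hold. Among the carbon-oxygen bonds stand a bond order of 1.18 for C9-O2 and a bond order of 1.30 for O7-C11.

B: What is the energy of the whole step?

A: The step comes with a reaction energy that comes to -1.5 kcal/mol from one end of the path to the other, the products staying together as one complex. At this level, and from complex to complex, the step is less downhill than the forecaster expected.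

B: How high is the saddle point?

A: The reactants face a barrier that comes to 6.2 kcal/mol. The blind forecast of 2.5 kcal/mol for the barrier lay 3.7 kcal/mol too low. The path began from a single starting conformer. The potential stands in for ωB97M-V in def2-TZVPD. To agree with DFT on like steps, the energy of the saddle point was lowered by three tenths of a kcal/mol.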